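Which molecules stand on the two sides of the step `COC(=O)[C:5](=[CH2:9])[CH2:3][N+:6](C)(C)[O-:1]>>COC(=O)[C:5]([CH2:9][O:1][N:6](C)C)=[CH2:3]`, and which bonds between its labelled atoms are new on the product side and which are gone?

The methyl ester group sits on C5, the middle carbon of the three-carbon allyl unit made up of C3, C5 and C9. On the reactant side C3 is a methylene carbon carrying N6, a positively charged nitrogen that bears two methyl groups and the negatively charged O1.

The step drawn here, read from left to right, is a [2,3]-Meisenheimer rearrangement of an allylic amine oxide.

The reactant `[CH2:9]=[C:5]([CH2:3][N+:6](C)(C)[O-:1])C(=O)OC` is neutral overall, with its two opposite formal charges on the neighbouring atoms N6 and O1. Its carbon-carbon double bond joins C5 to C9, and C9 is an unsubstituted methylene end. The product `[CH2:3]=[C:5]([CH2:9][O:1][N:6](C)C)C(=O)OC` is an isomer of the reactant, and it is a hydroxylamine ether in which O1 links C9 to N6. N6 and O1 bear no formal charge on this side. C9-O1 is the new bond, and it turns the methylene end of the reactant into a methylene carbon attached to oxygen. C3-N6 breaks, and C3 becomes the unsubstituted methylene end of the product. C9-C5 drops to a single bond, and C5-C3 rises to a double bond.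

The two reaction energies told here are taken between the reactant and the product, each at its lowest located minimum, as the product side's energy less the reactant side's; the geometries, the harmonic frequencies and the energies all come from one level, B3LYP-D3(BJ)/def2-SVP in the gas phase; throughout this class one molecule becomes another; 298.15 K, every species an ideal gas at 1 atm; the entropy term means minus the temperature times the entropy of the product side less that of the reactant side, so lost entropy shows as a plus.

This step has an electronic reaction energy of -13.7 kcal/mol; in free energy it stands at -15.5 kcal/mol: a correction of -1.8 kcal/mol.

The entropy term alone comes to -1.6 kcal/mol: as many molecules leave as entered, and what changes is mostly vibration; beside the entropy term stands -0.2 kcal/mol of zero-point energy and thermal enthalpy.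

Across all classes, over 17,607 computed steps in which one molecule becomes another (none larger than 26 non-hydrogen atoms), the corrections have their median at +0.1 kcal/mol; -1.6 kcal/mol to +3.1 kcal/mol holds four in five; for any such step of a class not counted here the rule by the count of molecules lets the electronic reaction energy stand as the estimate; margin 3.0 kcal/mol.

In this one class 91 steps are counted: median correction -1.8 kcal/mol, four fifths of them between -2.5 kcal/mol and -1.0 kcal/mol; this step's own correction lies inside that range.

With the class known, take 1.8 kcal/mol off a further step's electronic reaction energy to get the one in free energy, with a margin of 0.8 kcal/mol, the greatest distance from the median inside that range; at least four in five of the counted steps lie within it; neither margin says how accurate a reaction energy is at this level: each measures the spread of the correction.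

On this step the rule by the count of molecules adds nothing: -13.7 kcal/mol against -15.5 kcal/mol computed, 1.8 kcal/mol apart, inside the count's margin of 3.0 kcal/mol.

The class's rule on this step: -13.7 kcal/mol less 1.8 kcal/mol gives -15.5 kcal/mol, which is the computed value to the tenth; the nearer estimate is the class's.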